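Which bonds are made and broken in `C[c:9]1[n:1][cH:11][cH:2][n:5][n:10]1.CS[C:3](C)=[CH2:4]>>CS[C@@:3]1(C)[C@:9]2(C)[N:1]=[CH:11][C@@H:2]([N:5]=[N:10]2)[CH2:4]1`, and how high is the barrier?

As drawn, from left to right, this step is a Diels-Alder reaction of an azine with an alkene.

Two bonds have to be made: C9-C3 and C2-C4. None of the bonds breaks outright; the seven others that take part change their order.

Look at the two molecules to see where those bonds go. The azine is `C[c:9]1[n:1][cH:11][cH:2][n:5][n:10]1`, a six-membered ring of three carbons and three nitrogens. Read round it: C9, N1, C11, C2, N5, N10, and back to C9. C9 carries a methyl group, C11 and C2 carry one hydrogen each, and N5 and N10 are bonded to each other. The alkene is `CS[C:3](C)=[CH2:4]`. Its C3 carries a methyl group and a methylthio group, and its C4 is a methylene end with two hydrogens.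

The methyl-bearing ring carbon C9 is joined to the substituted alkene carbon C3, and the ring carbon C2 is joined to the methylene end C4. C9 and C2 are separated by two ring atoms on either side, so the alkene spans the ring between them.

The remaining changes are these. C3-C4 drops to a single bond. In the ring, C9-N10, N5-C2, C9-N1 and C11-C2 each drop to a single bond. N10-N5 rises to a double bond, and N1-C11 rises to a double bond.

The product is `CS[C@:3]1(C)[CH2:4][C@H:2]2[CH:11]=[N:1][C@:9]1(C)[N:10]=[N:5]2`, a bicycle with C9 and C2 as its bridgeheads, linked by three two-atom bridges: N1 and C11, N5 and N10, C3 and C4. C9 now bears its methyl group and three ring neighbours, while C3 bears its methyl and methylthio groups and two ring neighbours.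

Both barriers count from the separated molecules, at B3LYP-D3(BJ)/def2-SVP, with geometries and harmonic frequencies of that level, as ideal gases at 298.15 K and 1 atm each; in this class two molecules meet at the saddle point.

The Gibbs free energy of activation is the electronic barrier plus the changes in zero-point energy and thermal enthalpy, plus the entropy term, which is minus the temperature times the change in entropy.

This reaction's barrier: 17.4 kcal/mol in electronic energy, 33.3 kcal/mol in free energy; the correction is +15.9 kcal/mol.

Two molecules become one unit at the saddle point, so free motion turns into vibration: the entropy term alone comes to +15.2 kcal/mol.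

In the 223 reactions counted for this class the median correction is +16.0 kcal/mol, four in five from +15.1 kcal/mol to +17.0 kcal/mol; here it lies inside that range.

What to try on a further reaction of the class: add 16.0 kcal/mol, allow a margin of 1.0 kcal/mol; at least four cases in five stayed inside that.

Here: 17.4 kcal/mol plus 16.0 kcal/mol makes 33.4 kcal/mol, against 33.3 kcal/mol computed: 0.1 kcal/mol apart, inside the margin.

How often such an estimate holds was counted on some computed cases of the class; for further cases it may hold less often.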